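`C=C[C:8]#[N+:4][O-:9].C/[CH:7]=[N:1]/c1ccc(F)cc1`

Bonds to make: C8-N1 and O9-C7, drawn here for the vinyl member, `C=C[C:8]#[N+:4][O-:9].C/[CH:7]=[N:1]/c1ccc(F)cc1>>C=C[C:8]1=[N:4][O:9][C@H:7](C)[N:1]1c1ccc(F)cc1`. No bond breaks outright in the drawing. C8-N4 drops to a double bond and N1-C7 drops to a single bond. The formal plus on N4 and the formal minus on O9 are gone on the product side. Walking round the product `C=C[C:8]1=[N:4][O:9][C@H:7](C)[N:1]1c1ccc(F)cc1`: C8, N4, O9, C7, N1 and back to C8, five ring atoms. In that product C8 has a double bond to N4, a single bond to N1, and its group. N1 ends up with three single bonds, to C8, to C7 and to the benzene ring. C7 carries O9, N1, its methyl group and a hydrogen. At the transition state the reacting atoms form a ring of five atoms, in each of the six members.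

One molecule is the same throughout: `C/[CH:7]=[N:1]/c1ccc(F)cc1`. N1 bears the fluorinated benzene ring, C7 bears the methyl group, and these two atoms are the doubly bonded pair. Each of them takes one new bond: N1 goes to C8, C7 goes to O9. The fluorine, its ring and the methyl group on C7 are drawn alike on both sides.

The other molecule always has the same three-atom unit, C8, N4, O9, and only the group on C8 changes. That group sits directly on a reacting atom, the one that takes the new bond to N1, and it stays on C8 through to the product. By what is drawn on C8 the six sort into four sets. A halogen straight on C8: the chloro member `[O-:9][N+:4]#[C:8]Cl` and the bromo member `[O-:9][N+:4]#[C:8]Br`. A saturated carbon on C8: the methyl member `C[C:8]#[N+:4][O-:9]` and the trifluoromethyl member `[O-:9][N+:4]#[C:8]C(F)(F)F`, where that carbon carries three hydrogens in one and three fluorines in the other. A carbon of a double bond on C8: the vinyl member `C=C[C:8]#[N+:4][O-:9]`, with that double bond right next to the C8-N4 triple bond. And plain hydrogen on C8: the hydrogen member `C#[N+][O-]`.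

Open questions for later me. How high is the barrier for each of the six? How far have the two new bonds come at the transition state, and how evenly? Which other quantity changes from member to member along with the barrier?

Barriers, then. The level is ωB97M-V/def2-TZVP//B3LYP-D3(BJ)/def2-SVP in the gas phase, the energies are given in electronic energy and a barrier is counted from the separated molecules, unless something else is named. The lowest barrier in electronic energy above the separated molecules at ωB97M-V/def2-TZVP//B3LYP-D3(BJ)/def2-SVP in the gas phase in the series is 5.6 kcal/mol, for the chloro member. The highest barrier in electronic energy above the separated molecules at ωB97M-V/def2-TZVP//B3LYP-D3(BJ)/def2-SVP in the gas phase in the series is 11.6 kcal/mol, for the hydrogen member. Across the six members there is a range of 6.0 kcal/mol between the lowest and the highest value of the barrier in electronic energy above the separated molecules at ωB97M-V/def2-TZVP//B3LYP-D3(BJ)/def2-SVP in the gas phase in the series. Two further members go side by side: the barrier in electronic energy above the separated molecules at ωB97M-V/def2-TZVP//B3LYP-D3(BJ)/def2-SVP in the gas phase for the trifluoromethyl member, 6.9 kcal/mol, and that for the bromo member, 7.1 kcal/mol, are about the same. The calculation also has a 7.8 kcal/mol barrier in electronic energy above the separated molecules at ωB97M-V/def2-TZVP//B3LYP-D3(BJ)/def2-SVP in the gas phase for the vinyl member. Beside it stands an 8.7 kcal/mol barrier in electronic energy above the separated molecules at ωB97M-V/def2-TZVP//B3LYP-D3(BJ)/def2-SVP in the gas phase for the methyl member. The method behind the geometries has its own set of barriers, with a range of 6.8 kcal/mol between the lowest and the highest value of the barrier in electronic energy above the separated molecules at B3LYP-D3(BJ)/def2-SVP in the gas phase in the series.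

Now the transition state itself. How far along the path does it stand? Bond orders are Wiberg bond orders in the IAO basis, at B3LYP-D3(BJ)/def2-SVP. The transition state is early in all six members.

And how evenly do the two new bonds change? In rising order of the synchronicity at the transition state: the trifluoromethyl member, 0.45; the hydrogen member, 0.67, and the chloro member, 0.70, and the bromo member, 0.71, and the vinyl member, 0.71, about the same; the methyl member, 0.81.

A look at the trifluoromethyl member on its own. C8-N1 stands at 32% of its change in bond order at the transition state of the trifluoromethyl member, and O9-C7 stands at 9% of its change in bond order. At the transition state of the trifluoromethyl member, O9-C7 is less advanced than C8-N1. Beside it, the methyl member: C8-N1 stands at 31% of its change in bond order at the transition state of the methyl member, and O9-C7 stands at 21% of its change in bond order.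

A length comes next, the gap that O9-C7 has to close, taken in two groups of three. The calculation shows O9-C7 measuring 2.33 Å, O9-C7 measuring 2.42 Å at the transition state of the vinyl member and O9-C7 measuring 2.47 Å at the transition state of the bromo member. The other three members have O9-C7 measuring 2.49 Å at the transition state of the hydrogen member, O9-C7 measuring 2.51 Å at the transition state of the chloro member and O9-C7 measuring 2.86 Å at the transition state of the trifluoromethyl member. Does the O9-C7 distance go along with the barrier?

Among the six members, in six of the nine pairs that differ in both, the lower barrier in electronic energy above the separated molecules at ωB97M-V/def2-TZVP//B3LYP-D3(BJ)/def2-SVP in the gas phase goes with the longer O9-C7 distance at the transition state, in the other three with the shorter: the two do not go one way together; in two further pairs the barrier differs though that distance does not.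

Now the reaction energies. In rising order of the reaction energy in electronic energy between the separate, relaxed molecules of the two sides at ωB97M-V/def2-TZVP//B3LYP-D3(BJ)/def2-SVP in the gas phase: the chloro member, -52.9 kcal/mol; the bromo member, -50.9 kcal/mol; the trifluoromethyl member, -47.1 kcal/mol; the vinyl member, -44.3 kcal/mol, and the methyl member, -43.8 kcal/mol, and the hydrogen member, -43.6 kcal/mol, about the same. Does the reaction energy go along with the barrier here?

Among the six members, in every pair that differs in both, the lower barrier in electronic energy above the separated molecules at ωB97M-V/def2-TZVP//B3LYP-D3(BJ)/def2-SVP in the gas phase goes with the lower reaction energy between the separate, relaxed molecules of the two sides; in two further pairs the barrier differs though the reaction energy does not.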